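`C=[C:1]=[N:6]/[C:5](O)=[CH:3]/C`

Which bonds have to be made and broken among C1, C3, C5 and N6 when `C=[C:1]=[N:6]/[C:5](O)=[CH:3]/C>>C=[C:1]1[N:6]=[C:5](O)[CH:3]1C` closes into a ring? Sorted by what happens to the bonds, this step stands with steps that start from one molecule, from a public data set, recomputed alike, in which likewise a carbon-carbon bond forms, a carbon-nitrogen single bond becomes a double bond, a carbon-carbon double bond becomes a single bond and a carbon-nitrogen double bond becomes a single bond. Membership goes by the changing bonds and by which of them share an atom, not by what else the molecule bears; the largest member has 10 non-hydrogen atoms.

Let us go through your question one bond at a time, beginning with the only bond that is truly new: C3-C1 forms, and it joins the two ends of the four-atom stretch C1, N6, C5, C3. The other three bonds of that stretch stay in place and change their order. C5-C3 drops to a single bond, C5-N6 rises to a double bond, and N6-C1 drops to a single bond. No bond breaks outright.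

Now look at what these atoms carry in the reactant, an open-chain ketenimine. C1 bears no hydrogen: it has one double bond to a terminal methylene carbon and another to N6. N6 also bears no hydrogen, and its remaining bond is the single bond to C5. C5 carries a hydroxyl group and is double-bonded to C3, and C3 bears one hydrogen and a methyl group.

The product is a four-membered ring of C1, N6, C5 and C3. In it, C1 bears the methylene group outside the ring, C5 bears the hydroxyl group, and C3 is a saturated ring carbon with its hydrogen and methyl group.

On geometries from B3LYP-D3(BJ)/def2-SVP throughout: electronic energies in the gas phase, with barriers from the minimum at the reactant end of the path. The barrier of this step: 31.6 kcal/mol at B3LYP-D3(BJ)/def2-SVP; 29.8 kcal/mol at ωB97M-V/def2-TZVP; the move, -1.8 kcal/mol. Among the 289 steps of its class computed alike the median move is -0.8 kcal/mol; between -3.4 kcal/mol and +0.7 kcal/mol lie eight of ten: this step lies inside that span. The class's median move, -0.8 kcal/mol, is smaller than the allowance, so it is the allowance that counts; take the barrier at B3LYP-D3(BJ)/def2-SVP of a next step computed alike and add the median of its class; the barrier at ωB97M-V/def2-TZVP should lie within 2.6 kcal/mol of that: of the steps counted, eight of ten or more bear that out. This step's own barriers, 31.6 kcal/mol at B3LYP-D3(BJ)/def2-SVP and 29.8 kcal/mol at ωB97M-V/def2-TZVP, differ by 1.8 kcal/mol; with the median added the sum reads 30.8 kcal/mol and misses by 1.0 kcal/mol: within the allowance. The 289 steps counted include this step.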